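How far along its path does the saddle point of this step lie, and where does that position stand among the steps of its class?

At the reactant end of the path, before any bond has started to change, there is one molecule, and the step as drawn is `c1cc([C@@H:11]2[C@@H:4]3[CH:9]=[CH:5][C@@H:3]([CH:2]=[CH:7]3)[CH2:10]2)co1>>[cH:5]1[cH:9][cH:4][cH:7][cH:2][cH:3]1.c1cc([CH:11]=[CH2:10])co1`. As drawn, from left to right, this step is a retro-Diels-Alder loss of an alkene from a bicyclooctadiene to an arene.

The reactant is a bicyclic carbon frame that carries one furan ring. Read atom by atom, the labelled structure has C4 and C3 as its two bridgeheads, each with one hydrogen, and three bridges run between them. One bridge is C9 and C5, joined by a double bond, with C9 on C4 and C5 on C3. Another is C7 and C2, also joined by a double bond, with C7 on C4 and C2 on C3. The remaining bridge is C11 and C10, joined by a single bond, with C11 on C4 and C10 on C3. The two unsaturated bridges and the two bridgeheads make up a six-membered ring of carbon atoms: C4, C9, C5, C3, C2 and C7.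

Two bonds break in this step: C4-C11 and C3-C10. They are the two bonds that tie the saturated bridge to the bridgeheads. C10-C11 rises to a double bond. The six-membered carbon ring stays whole and becomes the ring of `[cH:5]1[cH:9][cH:4][cH:7][cH:2][cH:3]1`. C4-C9, C4-C7, C5-C3 and C3-C2 are drawn single in the reactant, C9-C5 and C2-C7 are drawn double there, and all six end as ring bonds of the arene.

At the reacting atoms, C11 bears the furan ring and one hydrogen. The furan ring is bonded to C11 through a ring carbon that has no direct bond to the ring oxygen. C10, its neighbour, is a methylene end with two hydrogens. The two breaking bonds thus differ as drawn: C4-C11 ends at the carbon with the furan ring, C3-C10 at the methylene. C9, C5, C7 and C2 each carry one hydrogen. The furan ring keeps all its bonds and passes whole into `[CH2:10]=[CH:11]c1ccoc1`, where C11 is the vinyl carbon that bears it and C10 is the terminal methylene.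

How far a bond has come means the share that it has made of its change in Wiberg bond order between the path's two ends; energies are electronic, at B3LYP-D3(BJ)/def2-SVP, in the gas phase, counted from the minimum at the reactant end of the path. The barrier comes to 25.0 kcal/mol, the reaction energy to -13.5 kcal/mol. At the saddle point C4-C11 measures 2.22 Å (bond order 0.40) and C3-C10 measures 1.97 Å (bond order 0.55). At the saddle point the two breaking bonds have come 50% of their way on the mean; its class, 43 steps computed alike, has a median of 50%, with eight of ten from 49% to 50%: this step lies at the upper edge of that span, within a point of its end. Up to a reaction energy of -10.3 kcal/mol, their median, these steps make up the more downhill half, with saddle points at a median of 49%; the other half at 50%: within a point of each other: in this class the two halves do not part; this step is of the more downhill half. Beside two other classes computed alike, from the most downhill on, each with its median reaction energy and the median of how far the bonds have come at its saddle points: an addition of a singlet carbene to an alkyne (a cyclopropene forms), 45 steps: -66.8 kcal/mol, 26%; this step's class, 43 steps: -10.3 kcal/mol, 50%; a 1,5-electrocyclisation of a vinyldiazo compound to a 3H-pyrazole, 58 steps: -2.4 kcal/mol, 41%. A next step of this step's class has one point to allow for around the class's median: eight of ten or more of its steps keep within that. On the same geometries the more reliable ωB97M-V/def2-TZVP gives this step a barrier of 33.0 kcal/mol and a reaction energy of -6.9 kcal/mol. At ωB97M-V/def2-TZVP the median reaction energy for this step's class would be about -5 kcal/mol in place of -10.3 kcal/mol. At ωB97M-V/def2-TZVP the median reaction energy for the 1,5-electrocyclisation of a vinyldiazo compound to a 3H-pyrazole would be about -9 kcal/mol in place of -2.4 kcal/mol.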